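I start from the bonds that have to change in `CC(C)(C)[C:3]#[N+:6][N-:9]C.C[Se][CH:8]=[CH2:4]>>C[Se][C@@H:8]1[N:9](C)[N:6]=[C:3](C(C)(C)C)[CH2:4]1`. C3-C4 and N9-C8 have to form. C4-C8 drops to a single bond. C3-N6 is drawn triple on the left and double on the right. The new ring has five atoms: C3, C4, C8, N9 and N6. The tert-butyl group stands on C3, the methyl group on N9, and the methylseleno group on C8.

As drawn, from left to right, this step is a 1,3-dipolar cycloaddition of a nitrile imine to an alkene.

That settles the structures. Now the open questions. How high is the barrier of this one saddle point? Which kind of energy do I quote? From which zero do I count?

I fix my convention now: unless the sentence names something else, read every energy as electronic energy at ωB97M-V/def2-TZVP on geometries from B3LYP-D3(BJ)/def2-SVP in the gas phase and every barrier as measured from the separated molecules. On that footing the saddle point stands at a 5.8 kcal/mol barrier in electronic energy above the separated molecules at ωB97M-V/def2-TZVP//B3LYP-D3(BJ)/def2-SVP in the gas phase.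

Now I go through the kinds of energy, one at a time. Zero-point energy is the vibrational energy that a molecule keeps even in its lowest vibrational state. Adding that term, I write down a 6.8 kcal/mol barrier in electronic energy with zero-point energy above the separated molecules at ωB97M-V/def2-TZVP//B3LYP-D3(BJ)/def2-SVP in the gas phase. Enthalpy is next, and the calculation has a 6.4 kcal/mol barrier in enthalpy above the separated molecules at ωB97M-V/def2-TZVP//B3LYP-D3(BJ)/def2-SVP in the gas phase. Then free energy, where I note a 20.0 kcal/mol barrier in free energy (harmonic, 1 atm) above the separated molecules at ωB97M-V/def2-TZVP//B3LYP-D3(BJ)/def2-SVP in the gas phase. The treatment of the low modes is the next thing to change, and it brings a 20.6 kcal/mol barrier in free energy (low modes after Grimme, 1 atm) above the separated molecules at ωB97M-V/def2-TZVP//B3LYP-D3(BJ)/def2-SVP in the gas phase. The standard state remains, and I take an 18.1 kcal/mol barrier in free energy (harmonic, 1 M) above the separated molecules at ωB97M-V/def2-TZVP//B3LYP-D3(BJ)/def2-SVP in the gas phase. Its partner with the low-mode treatment is an 18.7 kcal/mol barrier in free energy (low modes after Grimme, 1 M) above the separated molecules at ωB97M-V/def2-TZVP//B3LYP-D3(BJ)/def2-SVP in the gas phase.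

Now the other zero. The two partners can sit as a complex at the reactant end of the path. That minimum gives a 10.8 kcal/mol barrier in electronic energy above the complex of the two partners at ωB97M-V/def2-TZVP//B3LYP-D3(BJ)/def2-SVP in the gas phase. How far apart do the two zeros lie? Counted from the complex of the two partners the barrier in electronic energy at B3LYP-D3(BJ)/def2-SVP in the gas phase is 7.0 kcal/mol higher than counted from the separated molecules. Keep basis-set superposition in mind: with a double-zeta basis, partners that sit close use each other's basis functions, so the complex and the saddle point both come out a few kcal/mol too low relative to the separated molecules.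

Where does the step lead? I have the ring closed now. The step has a reaction energy that comes to -66.9 kcal/mol in electronic energy between the minima at the two ends of the path at ωB97M-V/def2-TZVP//B3LYP-D3(BJ)/def2-SVP in the gas phase. It also has a reaction energy that comes to -60.2 kcal/mol in electronic energy between the minima at the two ends of the path at B3LYP-D3(BJ)/def2-SVP in the gas phase.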